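`CC(C)/[CH:5]=[S+:8]/[O-:7].C[CH:4]=[CH2:3]>>CC(C)[C@H:5]1[S:8][O:7][C@@H:4](C)[CH2:3]1`

`CC(C)/[CH:5]=[S+:8]/[O-:7].O=C(C(F)(F)F)[CH:4]=[CH2:3]>>CC(C)[C@H:5]1[S:8][O:7][C@@H:4](C(=O)C(F)(F)F)[CH2:3]1`

Each of the two reactions drawn here, read from left to right, is a 1,3-dipolar cycloaddition of a sulfine (a thiocarbonyl oxide) to an alkene.

What stays the same in both reactions is the sulfine and the way it is joined to an alkene. The sulfine carries an isopropyl group and a hydrogen on C5; C5 is double-bonded to S8, and S8 bears O7, with a formal positive charge on S8 and a formal negative charge on O7. The alkene has a terminal methylene carbon, C3, double-bonded to C4. In both the methyl member and the trifluoroacetyl member two bonds form, C5-C3 and O7-C4, and no bond is drawn as breaking. C5-S8 drops to a single bond, and C3-C4 drops to a single bond. S8 stays bonded to C5 and to O7, and the drawn product carries no formal charges. The one group that is changed sits directly on C4, a reacting atom and an end of the new bond O7-C4. The methyl member has a methyl group there; the trifluoroacetyl member has a trifluoroacetyl group, its carbonyl carbon bound to C4. Each product is a saturated five-membered ring running C5, S8, O7, C4, C3, with the isopropyl group on C5 and the varied group on C4.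

No structure is optimised anew for the other kind of energy: geometries and harmonic frequencies are those of B3LYP-D3(BJ)/def2-SVP; gaps of 1.0 kcal/mol or less are left uncalled; a barrier means, for both members, the height above the separated molecules; all barriers here come from one level, B3LYP-D3(BJ)/def2-SVP, in the gas phase; the free energies are for 298.15 K, each molecule taken as an ideal gas at 1 atm; from two separated molecules a barrier in free energy also counts the free motion that is lost when the two move as one at the saddle point, which the electronic energy leaves out. The members are compared by their endo transition states, and the exo ones are left out.

The methyl member comes to a barrier of 8.2 kcal/mol in electronic energy, the trifluoroacetyl member to one of 5.3 kcal/mol; between the two lies a gap of 2.9 kcal/mol, the trifluoroacetyl member being the lower.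

The methyl member's barrier stands at 22.4 kcal/mol and the trifluoroacetyl member's at 20.8 kcal/mol in free energy; between the two lies a gap of 1.6 kcal/mol, the trifluoroacetyl member being the lower.

Between electronic energy and free energy the two barriers move by +14.2 kcal/mol (the methyl member) and +15.5 kcal/mol (the trifluoroacetyl member); the gap, the trifluoroacetyl member's barrier less the methyl member's, goes from -2.9 kcal/mol to -1.6 kcal/mol: a move of 1.3 kcal/mol.

With 436 pairs of 356 reactions of this class counted, the sizes of the moves have these medians: 14.8 kcal/mol for a barrier, 0.4 kcal/mol for a gap; for eight of ten gaps the move is 0.8 kcal/mol or less; of the 297 pairs whose gap is called in electronic energy, the order is kept in free energy by 245, turned round by none and too close to call for 52; this pair is one of those counted.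

Should a further pair of this class come up, take the gap in electronic energy as the estimate of the gap in free energy, usually to within 0.8 kcal/mol; against a gap's 0.4 kcal/mol, a barrier's own median move is 14.8 kcal/mol: twice as much or more; none of these numbers says how accurate the harmonic treatment is.

For this pair the gap's move is 1.3 kcal/mol: beyond the 0.8 kcal/mol of eight in ten; the pair's order holds: the trifluoroacetyl member has the lower barrier in electronic energy and in free energy.

How often such an estimate holds was counted on some computed cases of the class; for further cases it may hold less often.

A basis as small as def2-SVP describes oxidised sulfur poorly. Outside that comparison, on the same geometries, the more reliable ωB97M-V/def2-TZVP gives electronic barriers of 18.6 kcal/mol for the methyl member and 18.3 kcal/mol for the trifluoroacetyl member. By those values the two barriers are too close to rank. In free energy, by the same corrections as above, they become 32.8 kcal/mol for the methyl member and 33.8 kcal/mol for the trifluoroacetyl member, so there the two barriers are too close to rank.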